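Which bonds have to be made and broken in `[BH3-:5][NH3+:8].Cc1cccc(/[CH:7]=[N:4]/C)c1>>[BH2:5][NH2:8].Cc1cccc([CH2:7][NH:4]C)c1`? As drawn, from left to right, this step is a transfer of two hydrogens from an amine borane to an imine. Take the amine borane: boron B5 is joined to nitrogen N8, and each of them bears three hydrogens. As drawn, B5 carries the formal negative charge and N8 the formal positive one. Which of those six hydrogens take part? H8 sits on N8 and H5 on B5. Now the imine: C7 is double-bonded to N4, and N4 carries a methyl group. C7 carries one hydrogen and a six-membered aromatic ring, and that ring has a methyl group of its own, meta to C7. What changes at the hydrogens? H8-N8 breaks and H8-N4 forms; B5-H5 breaks and H5-C7 forms. C7-N4 drops to a single bond. What is new in the products? N4 now bears the former H8, C7 is a methylene carbon bearing the former H5, and B5 and N8 each hold two hydrogens and no formal charge. Counted from the separated molecules: electronic energies, gas phase, geometries from B3LYP-D3(BJ)/def2-SVP throughout. This step's barrier reads 6.8 kcal/mol at B3LYP-D3(BJ)/def2-SVP and 13.8 kcal/mol at ωB97M-V/def2-TZVP, a move by +7.0 kcal/mol. The class's own record, 73 steps computed alike: a median move of +7.3 kcal/mol, eight of ten from +6.9 kcal/mol to +8.7 kcal/mol: this step lies inside that span. What carries over to a next step computed alike is the barrier at B3LYP-D3(BJ)/def2-SVP plus the class's median, with an allowance of 1.4 kcal/mol, as an estimate of the barrier at ωB97M-V/def2-TZVP: of the steps counted, eight of ten or more bear that out. Left as it stands, this step's 6.8 kcal/mol at B3LYP-D3(BJ)/def2-SVP lies 7.0 kcal/mol from its barrier at ωB97M-V/def2-TZVP; the class's median added gives a sum of 14.1 kcal/mol, 0.3 kcal/mol away: within the allowance. This step belongs to the 73 steps counted.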